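The forecaster saw the two structures, the list of bonds that change, the level and the medium; it saw no energy, no length and no bond order of the calculation. The reactant is `C[c:5]1o[c:9](N)[cH:2][c:4]1N`, a five-membered ring with one oxygen atom, a methyl group on C5, one amino group on C9 and another on C4. The product is `C[C:5]12O[C:9]1(N)[CH:2]=[C:4]2N`. C5 and C9 are the two ring carbons next to the oxygen atom, and C9-C5 forms. That closes a ring of three atoms, made of the oxygen atom, C5 and C9, which shares the new bond with a ring of four carbons. As drawn, C9-C2 drops to a single bond, C4-C2 rises to a double bond, and C5-C4 drops to a single bond.

The forecaster reasoned that the step is a four-electron ring closure of the diene part of the ring. It reasoned that the oxygen bridge forces the two termini to turn in the thermally disfavoured sense. The forecaster thought that the reactant would give up its aromatic stabilization. The product was expected to be a costly pair of fused small rings. The forecaster judged that the three substituents would change the barrier only slightly. The forecaster concluded that the barrier should be large. With everything about the product uphill, the transition state was expected to lie late on the path. The forecaster inferred that the forming bond should then be close to its final length.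

Now to the computed path. On its course, the path has a single stage. For the geometry, the calculation gives C9-C5 at 1.83 Å at the transition state, and at the other end C9-C5 at 1.47 Å at the product end of the path. The forming bond is thus longer at the transition state than implied by the qualitative guess that it would be close to its final length. A word on definitions: by bond order is meant the Wiberg bond order in the IAO basis, by charge the IAO charge, at B3LYP-D3(BJ)/def2-SVP. The saddle point shows C9-C5 with a bond order of 0.41 at the transition state, and C9-C5 has made 40% of its change in bond order. Around the carbon frame the calculation gives C9-C2 with a bond order of 0.99, C4-C2 with a bond order of 1.49 and C5-C4 with a bond order of 1.08. The two carbons that join can also be described by their charges. The calculation gives C9 with a charge of 0.29 e at the reactant end of the path and C5 with a charge of 0.07 e. At the saddle point it gives C9 with a charge of 0.43 e at the transition state and C5 with a charge of -0.05 e.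

For the energies, the level is ωB97M-V/def2-TZVP//B3LYP-D3(BJ)/def2-SVP in the gas phase and the energies are given in electronic energy, unless something else is named; a barrier is counted from the minimum at the reactant end of the path. The calculation gives a 75.6 kcal/mol barrier in electronic energy above the minimum at the reactant end of the path at ωB97M-V/def2-TZVP//B3LYP-D3(BJ)/def2-SVP in the gas phase. For the whole step it gives a reaction energy of 56.0 kcal/mol in electronic energy between the minima at the two ends of the path at ωB97M-V/def2-TZVP//B3LYP-D3(BJ)/def2-SVP in the gas phase.

The verdicts come item by item. On the height, the blind forecast of 62.0 kcal/mol for the barrier in electronic energy above the minimum at the reactant end of the path at ωB97M-V/def2-TZVP//B3LYP-D3(BJ)/def2-SVP in the gas phase came out 13.6 kcal/mol too low. On the place of the saddle point along the path, the blind forecast that the transition state would be late does not hold: this is an early transition state. On the new bond, the blind forecast of 1.95 Å for C9-C5 at the transition state came out 0.12 Å too long, which counts as a hit.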